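In `CC(C)C[C:8]#[N+:9][CH-:1]/[C:6](C)=[N:3]/C>>CC(C)C[c:8]1[n:3](C)[c:6](C)[cH:1][n:9]1`, an isobutyl group sits on C8 and a methyl group on N3, and C6, bonded to N3, carries a second methyl group. The step drawn here, read from left to right, is a ring closure of a C-imidoyl nitrile ylide to an imidazole. On the left stands the open-chain ylide: C8 is joined to N9 by a triple bond, N9 bears a formal positive charge, and its neighbour C1, which carries one hydrogen, bears a formal negative charge. C1 is bonded to C6, and C6 is joined to N3 by a double bond. On the right stands the imidazole, a neutral five-membered ring of three carbon atoms and two nitrogen atoms. The new bond is C8-N3, which closes the ring, and no bond breaks. In the ylide C8 has two neighbours, N9 and the methylene carbon of the isobutyl group; in the imidazole N3 joins them. C1-C6 rises to a double bond, and C6-N3 drops to a single bond. C8-N9 is a double bond in the ring as drawn with alternating bonds. N9 bears no substituent in the imidazole. All energies are electronic energies in the gas phase; reaction energies are differences between the reactant and the product, each at its lowest located minimum; the geometries come from B3LYP-D3(BJ)/def2-SVP and stay the same at both levels. For this step the calculation gives a reaction energy of -59.3 kcal/mol at B3LYP-D3(BJ)/def2-SVP and of -57.2 kcal/mol at B3LYP-D3(BJ)/def2-TZVP: the reaction energy shifts by +2.1 kcal/mol. In this class, with 43 steps counted, the shift has its median at +3.0 kcal/mol; +2.6 kcal/mol to +3.6 kcal/mol holds eight of ten; this step, one of those counted, lies under that span. For a further step in this class, add 3.0 kcal/mol to the value at B3LYP-D3(BJ)/def2-SVP, and the result estimates its reaction energy at B3LYP-D3(BJ)/def2-TZVP; the margin is 0.6 kcal/mol (how far the span above reaches from its median); the margin is on the shift between the two levels alone, not on how accurate either level is. Applied to this step, the rule turns -59.3 kcal/mol into -56.3 kcal/mol (plus 3.0 kcal/mol); the calculation at B3LYP-D3(BJ)/def2-TZVP has -57.2 kcal/mol; 0.9 kcal/mol apart, outside the margin. With the geometries unchanged, a better level, ωB97M-V/def2-TZVP, gives this step a reaction energy of -66.6 kcal/mol.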